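You ask about the step `C/[N:2]=[N+:5](\C)[N-:4]C(=O)C(F)(F)F.COC[CH:6]=[CH2:9]>>COC[C@H:6]1[N:4](C(=O)C(F)(F)F)[N:5](C)[N:2](C)[CH2:9]1`: what do the new bonds look like at the transition state, and how high is the climb to it?

The forecaster thought at once that the two end nitrogens of this chain would be unequal. To see what it was looking at, start with the name of the step and the two molecules. The step drawn here, read from left to right, is a 1,3-dipolar cycloaddition of an azimine to an alkene. Partner A is `C/[N:2]=[N+:5](\C)[N-:4]C(=O)C(F)(F)F`, which bears N2, N4 and N5, and partner B is `[CH2:9]=[CH:6]COC`, which bears C6 and C9.

Now read the drawing with me. N2 carries a methyl group and N4 carries the trifluoroacetyl group. N5 is bonded to both, carries a methyl group of its own and has the formal positive charge, while N4 has the formal negative one. In the alkene, C9 is the terminal methylene carbon and C6 bears the methoxymethyl arm. N2-C9 and N4-C6 are the two bonds that form, N2-N5 and C9-C6 drop to single bonds, and a five-membered ring closes.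

From there the reasoning ran on the two ends. The forecaster reasoned that N2 would keep an essentially free lone pair and should be the more nucleophilic end. It reasoned that the trifluoroacetyl carbonyl would spread the negative charge of N4 and leave that nitrogen less willing to give electrons. The forecaster expected the open terminal carbon C9 to be the better site for N2. It expected the N2-C9 distance at the transition state to be clearly the shorter of the two. The forecaster pictured a transition state near the middle of the path, with the pi bonds only partly broken. It reasoned that the acyl group should stabilise the dipole and that the alkene would be unactivated. From those two points the forecaster judged that the barrier should exceed that of a bare dipole meeting an electron-poor alkene.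

Let us take the geometry one bond at a time, beginning at N2. The optimised saddle point has N2-C9 measuring 2.08 Å at the transition state; the forecast of 2.12 Å for N2-C9 is 0.04 Å longer than the calculated value and counts as a hit. Move to the acylated nitrogen, and the same structure has N4-C6 measuring 2.15 Å. The forecast of 2.38 Å for N4-C6 is 0.23 Å longer than the calculated value. For scale, the finished ring has N2-C9 measuring 1.46 Å at the product end of the path and N4-C6 measuring 1.48 Å.

Distances are one measure, and bond orders are a second. Bond orders are Wiberg bond orders in the IAO basis and charges are IAO charges, at B3LYP-D3(BJ)/def2-SVP. The saddle point carries N2-C9 with a bond order of 0.42 at the transition state and N4-C6 with a bond order of 0.34. Inside the two partners, the old framework stands at N2-N5 with a bond order of 1.31, N5-N4 with a bond order of 1.20 and C9-C6 with a bond order of 1.48. You can also state this as progress: N2-C9 has made 41% of its change in bond order, and N4-C6 has made 35% of its change in bond order. The two forming bonds have made 38% of their change in bond order on average. How far along the path does that place the transition state? The blind forecast that the transition state would be central does not hold: this is an early transition state.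

Two more facts help before we reach the energies. The path has a single stage. The orbitals of the separate partners offer a comparison as well: the gap from the HOMO of partner B to the LUMO of partner A at B3LYP-D3(BJ)/def2-SVP, 4.7 eV, is smaller than the gap from the HOMO of partner A to the LUMO of partner B at B3LYP-D3(BJ)/def2-SVP, 7.0 eV.

Now to your second question, which needs a convention: energies are given in electronic energy at ωB97M-V/def2-TZVP//B3LYP-D3(BJ)/def2-SVP in the gas phase, unless something else is named, and a barrier is counted from the complex of the two partners. Across the whole step the calculation gives a reaction energy in electronic energy between the minima at the two ends of the path at ωB97M-V/def2-TZVP//B3LYP-D3(BJ)/def2-SVP in the gas phase that comes to -37.8 kcal/mol. The climb you asked about comes out as a barrier in electronic energy above the complex of the two partners at ωB97M-V/def2-TZVP//B3LYP-D3(BJ)/def2-SVP in the gas phase that comes to 17.2 kcal/mol. The blind forecast of 22.0 kcal/mol for the barrier in electronic energy above the complex of the two partners at ωB97M-V/def2-TZVP//B3LYP-D3(BJ)/def2-SVP in the gas phase lies 4.8 kcal/mol over the calculated value.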